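`O=C/[CH:7]=[CH:9]/[CH:5]=[CH:4]/CCC[CH:2]=[CH2:8]`

Look first at what sits on the reacting atoms, and you can read most of this case off the drawing. C7 carries the aldehyde group and is joined to C9, which is joined to C5, and C5 is joined to C4. From C4 a three-carbon tether runs to C2, and C2 is double-bonded to C8, the methylene end of a terminal alkene. Here is the step as drawn: `O=C/[CH:7]=[CH:9]/[CH:5]=[CH:4]/CCC[CH:2]=[CH2:8]>>O=C[C@H:7]1[CH2:8][C@@H:2]2CCC[C@H:4]2[CH:5]=[CH:9]1`. The step drawn here, read from left to right, is an intramolecular Diels-Alder reaction.

Which bonds have to change? C4-C2 and C7-C8 form, so two new bonds appear. C5-C9 rises to a double bond, and C4-C5, C9-C7 and C2-C8 each drop to a single bond. The product as drawn has a six-membered ring fused to a five-membered ring. At the saddle point on this path the ring fusion is trans, and the carbonyl group on C7 is s-trans, with its oxygen on the side of its bond to C7 away from the double bond C9-C7.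

What would you predict from these structures alone? The forecaster reasoned that the aldehyde group would make the diene electron-poor, that the plain terminal alkene would be a poor match for it, and that the tether would give the main help. It expected a barrier typical of a thermal, unactivated cycloaddition. The forecaster expected C4-C2 to change ahead of C7-C8, since the tether would keep that bond short and the aldehyde group would deactivate C7. Both bonds should form in the same transition state, so the path would run in one stage. That saddle point should be central, roughly midway between reactant and product.

Now turn to the calculation. Here the level is B3LYP-D3(BJ)/def2-SVP in the gas phase, energies are told in electronic energy and a barrier is measured from the minimum at the reactant end of the path, save where something else is named. The bond orders are of Wiberg's kind, in the IAO basis and the charges are IAO charges.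

Start with C4-C2 and C7-C8. 4% of the way along the stretch of the path in which the bonds change, the electronic energy at B3LYP-D3(BJ)/def2-SVP in the gas phase lies 10.0 kcal/mol above the minimum at the reactant end of the path; C4-C2 measures 2.60 Å (bond order 0.07), C7-C8 measures 2.71 Å (0.06).

Where does the transition state lie? The transition state comes at 47% of the stretch of the path in which the bonds change.

How high is that saddle point? The calculation gives a barrier that comes to 23.7 kcal/mol in electronic energy above the minimum at the reactant end of the path at ωB97M-V/def2-TZVP//B3LYP-D3(BJ)/def2-SVP in the gas phase. Beside it stands a barrier that comes to 20.2 kcal/mol in electronic energy above the minimum at the reactant end of the path at B3LYP-D3(BJ)/def2-SVP in the gas phase. The blind forecast of 26.0 kcal/mol for the barrier in electronic energy above the minimum at the reactant end of the path at B3LYP-D3(BJ)/def2-SVP in the gas phase came out 5.8 kcal/mol too high.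

How far have the forming bonds changed at that saddle point? The blind forecast that the transition state would be central does not hold: at the transition state the two forming bonds stand, on average, at 38% of their change in bond order; under 40% counts as early and over 60% as late, so it is early; the per cent of the stretch measures something else, the place on the way.

And do C4-C2 and C7-C8 change together or one after the other? C4-C2 is half changed at 52% of the stretch of the path in which the bonds change, and C7-C8 is half changed at 56% of that stretch. As to the sequence, the blind forecast that C4-C2 would change before C7-C8 along the path stays open: the calculation does not settle it. The forecast that the path would run in one stage holds: along the path the bonds change in one stage.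

Look once more at C4-C2 and C7-C8. 98% of the way along the stretch of the path in which the bonds change, the electronic energy at B3LYP-D3(BJ)/def2-SVP in the gas phase lies 16.2 kcal/mol below the minimum at the reactant end of the path; C4-C2 measures 1.60 Å (bond order 0.94), C7-C8 measures 1.70 Å (0.91). The point at 98% of that stretch is not the path's end: its energy stands 11.6 kcal/mol above the minimum at the product end of the path. The step as a whole has a -27.8 kcal/mol reaction energy in electronic energy between the minima at the two ends of the path at B3LYP-D3(BJ)/def2-SVP in the gas phase.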